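The bonds to make and break can be read straight off the drawing: `O=[C:6]=[CH:4]/[CH:7]=[C:2](/c1cc(F)cc(F)c1)[CH:5]=[CH2:8]>>O=[C:6]1[CH2:8][CH:5]=[C:2](c2cc(F)cc(F)c2)[CH:7]=[CH:4]1`. C6-C8 forms, and that is the one new bond, joining the ketene carbon C6 to the methylene end C8. No bond breaks outright. C6-C4 drops to a single bond, C7-C2 drops to a single bond and C5-C8 drops to a single bond. C4-C7 rises to a double bond and C2-C5 rises to a double bond. Walk round the new ring, C6, C8, C5, C2, C7, C4, and you count six carbons. The oxygen stays on C6 as a ketone, C8 ends up as a ring methylene, and the difluorophenyl group stays on C2.

As drawn, from left to right, this step is a six-electron ring closure of a dienylketene to a cyclohexa-2,4-dienone.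

Anyone planning around this closure wants an energy for getting over the top. The saddle point and the minima on both sides were optimised at B3LYP-D3(BJ)/def2-SVP. Every other level here is a single point on those structures. The open questions are plain. How high is the barrier at the level that found the structures? What do the other levels give for this saddle point? What reaction energy goes with each level? How far does each barrier stand from the first figure?

Barriers are counted from the minimum at the reactant end of the path; unless something else is named they are given in electronic energy, in the gas phase, at B3LYP-D3(BJ)/def2-SVP. The first figure for the notebook is a barrier of 6.9 kcal/mol in electronic energy above the minimum at the reactant end of the path at B3LYP-D3(BJ)/def2-SVP in the gas phase. Then come the single points, one basis set after another. The first of them comes to a barrier of 6.5 kcal/mol in electronic energy above the minimum at the reactant end of the path at B3LYP-D3(BJ)/6-31G(d)//B3LYP-D3(BJ)/def2-SVP in the gas phase. The second brings a barrier of 7.8 kcal/mol in electronic energy above the minimum at the reactant end of the path at B3LYP-D3(BJ)/def2-TZVP//B3LYP-D3(BJ)/def2-SVP in the gas phase. The third changes the density functional as well, and it gives a barrier of 10.8 kcal/mol in electronic energy above the minimum at the reactant end of the path at ωB97X-D/def2-TZVP//B3LYP-D3(BJ)/def2-SVP in the gas phase.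

Now the other end of the path, the energy of the whole closure. The structures that found the saddle point give a reaction energy of -27.8 kcal/mol in electronic energy between the minima at the two ends of the path at B3LYP-D3(BJ)/def2-SVP in the gas phase. The first single point gives a reaction energy of -29.0 kcal/mol in electronic energy between the minima at the two ends of the path at B3LYP-D3(BJ)/6-31G(d)//B3LYP-D3(BJ)/def2-SVP in the gas phase. Next stands a reaction energy of -25.5 kcal/mol in electronic energy between the minima at the two ends of the path at B3LYP-D3(BJ)/def2-TZVP//B3LYP-D3(BJ)/def2-SVP in the gas phase. The third entry is a reaction energy of -28.5 kcal/mol in electronic energy between the minima at the two ends of the path at ωB97X-D/def2-TZVP//B3LYP-D3(BJ)/def2-SVP in the gas phase.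

Each of those barriers now goes beside the first figure, in the same order. In electronic energy in the gas phase, the change from B3LYP-D3(BJ)/def2-SVP to B3LYP-D3(BJ)/6-31G(d)//B3LYP-D3(BJ)/def2-SVP moves the barrier, counted from the minimum at the reactant end of the path, by 0.4 kcal/mol, which counts as about the same. Going on to the second single point, in electronic energy in the gas phase, the change from B3LYP-D3(BJ)/def2-SVP to B3LYP-D3(BJ)/def2-TZVP//B3LYP-D3(BJ)/def2-SVP moves the barrier, counted from the minimum at the reactant end of the path, by 1.0 kcal/mol, which counts as about the same. For the third, in electronic energy in the gas phase, the change from B3LYP-D3(BJ)/def2-SVP to ωB97X-D/def2-TZVP//B3LYP-D3(BJ)/def2-SVP raises the barrier, counted from the minimum at the reactant end of the path, by 3.9 kcal/mol.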